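The step is drawn as `C/[C:6](N)=[CH:3]\[CH2:5][OH:1]>>C[C:6](N)([OH:1])[CH:3]=[CH2:5]`: on C6 sit a methyl group and an amino group, and next to C3 stands C5, a methylene carbon bearing the hydroxyl group with O1. In this step, as in every member of its class, a carbon-oxygen bond forms, a carbon-oxygen bond breaks, a carbon-carbon single bond becomes a double bond and a carbon-carbon double bond becomes a single bond; the members are steps that start from one molecule, all from two public data sets and recomputed here. The sorting looks at the changing bonds and at which of them share an atom, at nothing beyond in the molecule; the members hold up to 10 non-hydrogen atoms.

What is the reactant? `C/[C:6](N)=[CH:3]\[CH2:5][OH:1]` is one open-chain molecule, four carbons long, with no ring. C6 and C3 share its double bond, and C3 carries one hydrogen. The oxygen stands at the other chain end from the methyl group, as a primary alcohol.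

Which bonds change between these atoms? O1 shifts from C5 to C6, across C3: C5-O1 breaks and C6-O1 forms in the same step. C6-C3 drops to a single bond and C5-C3 rises to a double bond.

What shape do the reacting atoms take on the way? At the saddle point O1, C5, C3 and C6 form a ring of four atoms.

What is new in the product? `[CH2:5]=[CH:3][C:6](C)(N)[OH:1]` has its double bond at the chain end, between C3 and the methylene carbon C5, which now bears no oxygen: a vinyl group. C6 has become a saturated carbon bearing O1 as a hydroxyl group beside the amino group: one carbon holds both oxygen and nitrogen.

Geometries from B3LYP-D3(BJ)/def2-SVP; on them electronic energies in the gas phase, barriers from the minimum at the reactant end of the path.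

60.6 kcal/mol at M06-2X/def2-TZVP, 56.2 kcal/mol at ωB97M-V/def2-TZVP: this step's barrier moves by -4.4 kcal/mol between the two. For that change the class's median is -3.6 kcal/mol over 302 steps computed alike; eight of ten lie between -4.7 kcal/mol and -2.9 kcal/mol; this step lies inside that span. Take the barrier at M06-2X/def2-TZVP of a next step computed alike and add the median of its class; the barrier at ωB97M-V/def2-TZVP should lie within 1.1 kcal/mol of that: in the class itself that held for eight of ten or more of the steps. If nothing is added, this step's barrier at M06-2X/def2-TZVP is 4.4 kcal/mol off the one at ωB97M-V/def2-TZVP; the sum with the median, 57.0 kcal/mol, is 0.8 kcal/mol off, within the allowance. The 302 steps counted include this step.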